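`COC(=O)[C:2]1=[C:6](C#N)[C@H:4]2O[C@@H:1]1[CH:8]=[CH:5]2`

Look at what sits on the reacting atoms before anything else. C2 carries the ester group and C6 carries the cyano group, and a double bond joins these two carbons. C1 and C4 are the bridgeheads of the bicycle. Each is bound to the bridging oxygen, C1 to C2 and C4 to C6. The other double bond, between C5 and C8, has only hydrogens on it.

Here is the step as drawn: `COC(=O)[C:2]1=[C:6](C#N)[C@H:4]2O[C@@H:1]1[CH:8]=[CH:5]2>>COC(=O)[C:2]#[C:6]C#N.o1[cH:4][cH:5][cH:8][cH:1]1`.

The step drawn here, read from left to right, is a retro-Diels-Alder loss of an alkyne from a 7-oxanorbornadiene to a furan.

You can see that two bonds break, C4-C6 and C1-C2. C2 and C6 end up joined by a triple bond, and C1, C4, C5, C8 and the oxygen end up in the furan ring.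

What would you predict from the structures alone? The forecaster reasoned that partial radical or charge character would build on C2 and C6 as the bonds stretch. It expected the ester group to stabilise that character at C2 better than the linear cyano group would at C6, so C1-C2 should lengthen ahead of C4-C6. Both bonds should stretch at a single saddle point, and the path would run in one stage with no intermediate. The forecaster judged the step to be close to thermoneutral. The furan ring should gain its stabilisation only as both bonds lengthen, so the transition state should sit near the middle of the path. The forecaster argued that relief of the bicyclic skeleton plus the new furan ring should put the barrier below that of an unactivated all-carbon relative.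

Now walk the path with me. Barriers are counted from the minimum at the reactant end of the path; unless something else is named they are given in electronic energy, in the gas phase, at B3LYP-D3(BJ)/def2-SVP. Bond orders are Wiberg bond orders in the IAO basis.

Put your eye on C4-C6 and C1-C2: at 1% of the stretch of the path in which the bonds change the electronic energy at B3LYP-D3(BJ)/def2-SVP in the gas phase is 8.8 kcal/mol above the minimum at the reactant end of the path, with C4-C6 at 1.70 Å (bond order 0.85), C1-C2 at 1.57 Å (0.93).

Where does the transition state lie? The transition state lies at 53% of the stretch of the path in which the bonds change. The blind forecast that the transition state would be central does not hold: the two breaking bonds have made 62% of their change in bond order at the transition state, on average: by that measure (under 40% early, over 60% late) it is late; where it lies on the way, in per cent of the stretch, is another measure.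

Which of the two bonds goes sooner? The blind forecast that C1-C2 would change before C4-C6 along the path does not hold: along the path C1-C2 lags behind C4-C6. C4-C6 is half changed at 31% of the stretch of the path in which the bonds change, and C1-C2 is half changed at 54% of that stretch.

How many stages does the path have? The blind forecast that the path would run in one stage holds: the path runs in one stage.

And how high is the climb? The calculation puts it at a 39.9 kcal/mol barrier in electronic energy above the minimum at the reactant end of the path at ωB97M-V/def2-TZVP//B3LYP-D3(BJ)/def2-SVP in the gas phase. Beside that stands a 30.8 kcal/mol barrier in electronic energy above the minimum at the reactant end of the path at B3LYP-D3(BJ)/def2-SVP in the gas phase. The blind forecast of 27.0 kcal/mol for the barrier in electronic energy above the minimum at the reactant end of the path at B3LYP-D3(BJ)/def2-SVP in the gas phase came out 3.8 kcal/mol too low.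

Turn back to C4-C6 and C1-C2 once more: at 97% of the stretch of the path in which the bonds change the electronic energy at B3LYP-D3(BJ)/def2-SVP in the gas phase is 21.7 kcal/mol above the minimum at the reactant end of the path, with C4-C6 at 2.91 Å (bond order 0.04), C1-C2 at 2.54 Å (0.08). At 97% of that stretch the path is not yet at its end: the energy there lies 8.8 kcal/mol above the minimum at the product end of the path. The step as a whole carries a 12.9 kcal/mol reaction energy in electronic energy between the minima at the two ends of the path at B3LYP-D3(BJ)/def2-SVP in the gas phase. At this level the step is further uphill than the forecaster's guess of close to thermoneutral.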